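How high is the barrier for this one step: `C1C[C@@]2(C)[C@H](O2)c2cc(C)c([c:6]c2[C@H](C)C1)OC[CH:3]=[CH2:8]>>C[C@@]12[C@@H](c3cc(C)c4OC[CH:3][CH2:8][c:6]4c3[C@H](C)CCC1)O2`? Read the left side with me. C6 is a ring carbon of the benzene ring, and it carries the unpaired electron. One neighbour of C6 bears the oxygen of the allyl ether; the other bears the ring carbon with a methyl group on it. Beyond that oxygen comes a methylene group, then C3, double-bonded to the terminal carbon C8. Further off, the molecule holds a three-membered ring with an oxygen in it, and that ring carries no reacting atom.

What has to change? Compare the right side. C8-C6 forms. C8-C3 turns into a single bond. In the product the unpaired electron sits on C3. In kind, the step is a closure of a six-membered ring by an aryl radical on an allyl group.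

Now the lengths. What do you have for the double bond on the left? The computation shows a C8-C3 length of 1.32 Å at the path's reactant end. And at the transition state, how far apart are the two carbons of the forming bond, and has the double bond stretched? You find a C8-C6 distance of 2.30 Å at the saddle point with C8-C3 of length 1.35 Å at the saddle point. For comparison, the closed ring has a C8-C6 distance of 1.52 Å at the product end of the path and C8-C3 at 1.48 Å at the product end of the path.

For the energies, we take the setting: gas-phase free energy (Grimme's treatment of low modes, 298 K, 1 atm), with barriers counted from the path's first minimum. Behind both energies and geometries stands a neural network potential named OrbMol v2. So, back to our question: how high? The answer is a barrier of 10.2 kcal/mol. And where does the step finish? Here you have a -29.3 kcal/mol reaction energy between the path's two minima. The path began from one starting conformer. The potential approximates ωB97M-V/def2-TZVPD.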